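Which bonds have to be made and broken in `c1coc([C:5]#[CH:3])c1.C1CO[BH:1]O1>>c1coc(/[CH:5]=[CH:3]/[B:1]2OCCO2)c1`? C3-B1 and C5-H1 form, and B1-H1 breaks. As drawn, from left to right, this step is a hydroboration of an alkyne by a free monomeric borane, boron and hydrogen adding to one side over four centres. Now look at the left-hand side of the drawing. What is the alkyne? It is `[CH:3]#[C:5]c1ccco1`: a furan ring, five atoms with one oxygen among them, carrying an ethynyl group on a carbon next to that oxygen. C5 is the alkyne carbon bonded to the ring, and C3 is the end carbon, which bears one hydrogen. And the borane? It is `[BH:1]1OCCO1`: B1 stands in a five-membered ring with two oxygens and two methylene carbons, and its third neighbour is H1. Which carbon receives which atom? As drawn, B1 goes to the end carbon C3, and H1 goes to C5, the carbon that bears the furan ring. What is new in the product, `[CH:3](=[CH:5]\c1ccco1)/[B:1]1OCCO1`? C3-C5 is drawn there as a double bond, C3 bears B1, C5 bears the former H1, and the furan ring and B1 are drawn trans across that double bond.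

Electronic energies in the gas phase, barriers from the separated molecules; both levels on geometries from B3LYP-D3(BJ)/def2-SVP. Between B3LYP-D3(BJ)/def2-SVP and ωB97M-V/def2-TZVP this step's barrier moves by +2.5 kcal/mol: from 34.3 kcal/mol to 36.8 kcal/mol. In its class the 126 steps computed alike have a median move of +2.0 kcal/mol; eight of ten of those steps lie between +1.1 kcal/mol and +3.4 kcal/mol: this step lies inside that span. The barrier at ωB97M-V/def2-TZVP of a next step computed alike is estimated by its barrier at B3LYP-D3(BJ)/def2-SVP with the class's median added, give or take 1.4 kcal/mol: among the steps counted the allowance covered eight of ten or more. Taken as it is, this step's barrier at B3LYP-D3(BJ)/def2-SVP misses the one at ωB97M-V/def2-TZVP by 2.5 kcal/mol; with the median added it reads 36.3 kcal/mol and misses by 0.5 kcal/mol: within the allowance. This step is not among the 126 steps counted.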